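How does `CC(=O)[CH2:3][C@H:4](C(F)(F)F)[O:5][C:1](C)=[O:9]>>CC(=O)/[CH:3]=[CH:4]/C(F)(F)F.C[C:1](=[O:5])[OH:9]` run along its path, and how high is its barrier?

Let us begin with the drawing. C3 sits next to the ketone carbonyl group and carries H3. C4 is its neighbour, and it carries the trifluoromethyl group and the ester oxygen O5. O5 is joined to C1, which carries a methyl group and the carbonyl oxygen O9. On the right of the arrow you find C3 and C4 in an enone and C1 in a carboxylic acid, with the former H3 now on O9.

The step drawn here, read from left to right, is an ester pyrolysis (syn elimination of an acid from a carboxylic or carbonic ester).

Reading the two sides against each other, H3-O9 forms, H3-C3 breaks and C4-O5 breaks. C3-C4 rises to a double bond. O5-C1 rises to a double bond, and C1-O9 drops to a single bond. At the transition state, the reacting atoms H3, C3, C4, O5, C1 and O9 form a ring of six atoms.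

What would one expect from these structures alone? The forecaster reasoned that the ketone would make H3 easy to remove. It thought that the trifluoromethyl group would make the C4-O5 cleavage hard. It reasoned that the first effect would lower the barrier and that the second would raise it. The forecaster concluded that H3-O9 should change before C4-O5. It expected a late transition state, since the carbon-oxygen bond would have to stretch before the crest. It pictured a path in two stages, which would run from hydrogen transfer to carbon-oxygen scission.

Now let us walk the path. For this walk, energies are given in electronic energy at B3LYP-D3(BJ)/def2-SVP in the gas phase and a barrier is counted from the minimum at the reactant end of the path, unless something else is named. By bond order is meant the Wiberg bond order in the IAO basis, by charge the IAO charge.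

Keep your eye on H3-O9, H3-C3 and C4-O5. 26% of the way along the stretch of the path in which the bonds change, the electronic energy at B3LYP-D3(BJ)/def2-SVP in the gas phase lies 24.9 kcal/mol above the minimum at the reactant end of the path; H3-O9 measures 1.49 Å (bond order 0.16), H3-C3 measures 1.14 Å (0.69), C4-O5 measures 1.65 Å (0.78).

Where does the transition state lie? The transition state lies at 39% of the stretch of the path in which the bonds change.

How far have the bonds come there? The blind forecast that the transition state would be late does not hold: judged by how far the bond changes have come at the transition state, 59% on average (under 40% early, over 60% late), the transition state is central; the per cent of the stretch says where it lies on the way, which is another measure.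

How high is that transition state? The climb to it comes out as a barrier that comes to 40.1 kcal/mol above the minimum at the reactant end of the path, in electronic energy at ωB97M-V/def2-TZVP//B3LYP-D3(BJ)/def2-SVP in the gas phase. Beside it stands a barrier that comes to 37.0 kcal/mol above the minimum at the reactant end of the path, in electronic energy at B3LYP-D3(BJ)/def2-SVP in the gas phase. The blind forecast of 38.0 kcal/mol for the barrier in electronic energy above the minimum at the reactant end of the path at B3LYP-D3(BJ)/def2-SVP in the gas phase lies 1.0 kcal/mol over the calculated value and counts as a hit.

Do the bonds change together or one after the other? H3-O9 reaches half of its change at 34% of the stretch of the path in which the bonds change; H3-C3 reaches half of its change at 33% of that stretch; C4-O5 reaches half of its change at 43% of that stretch. The blind forecast that H3-O9 would change before C4-O5 along the path has the numbers leaning in its favour: they put H3-O9 ahead, though not by enough on every measure for a firm call.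

And the shape of the path? The forecast that the path would run in two stages does not hold: the path runs in one stage.

Now look at H3-O9, H3-C3 and C4-O5 once more. 100% of the way along the stretch of the path in which the bonds change, the electronic energy at B3LYP-D3(BJ)/def2-SVP in the gas phase lies 20.7 kcal/mol above the minimum at the reactant end of the path; H3-O9 measures 0.98 Å (bond order 0.79), H3-C3 measures 2.00 Å (0.04), C4-O5 measures 2.27 Å (0.08).

From the point at 100% of that stretch the energy has 11.9 kcal/mol yet to fall to the minimum at the product end of the path. The step has a reaction energy that comes to 8.8 kcal/mol between the minima at the two ends of the path, in electronic energy at B3LYP-D3(BJ)/def2-SVP in the gas phase.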